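The question: in `C[C@@:3]1(c2ccncc2)[CH2:1][C:8](=O)[O:4]1>>C[C:3](c1ccncc1)=[CH2:1].O=[C:8]=[O:4]`, which bonds change between the labelled atoms, and what barrier does the calculation give for this step?

C3 carries a methyl group and a pyridine ring, joined through the ring carbon opposite the ring nitrogen. It is a stereocentre as drawn, and it is also bonded to the methylene carbon C1 and to the ring oxygen O4. Next to it, C1 bears two hydrogens and links C3 to the carbonyl carbon C8. The step drawn here, read from left to right, is a loss of carbon dioxide from a beta-lactone ([2+2] cycloreversion to an alkene).

The reactant `C[C@@:3]1(c2ccncc2)[CH2:1][C:8](=O)[O:4]1` holds a ring of four atoms, running C3, C1, C8, O4 and closing through the bond from O4 back to C3. C8 bears the carbonyl oxygen outside the ring and a single bond to O4; the ring is a cyclic ester. Two bonds break, and they stand opposite each other in the ring: C1-C8 and C3-O4. The two remaining ring bonds stay in place and change their order: C1-C3 rises to a double bond, and O4-C8 rises to a double bond. The bonds from C3 to the methyl group and to the pyridine ring stay as drawn, as do the two hydrogens on C1.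

The four-membered ring is gone, and two molecules stand in its place. The alkene `[CH2:1]=[C:3](C)c1ccncc1` has the new double bond C1-C3, with C1 as a methylene end. The carbon dioxide `O=[C:8]=[O:4]` has C8 doubly bonded to O4 and to the former carbonyl oxygen.

Gas phase, electronic energies, barriers from the reactant at its lowest located minimum; the geometries come from B3LYP-D3(BJ)/def2-SVP. From B3LYP-D3(BJ)/def2-SVP to ωB97M-V/def2-TZVP this step's barrier goes from 33.8 kcal/mol to 39.5 kcal/mol: by +5.7 kcal/mol. The 166 steps of its class computed alike show +6.4 kcal/mol in the median for that change, eight of ten between +4.3 kcal/mol and +8.0 kcal/mol: this step lies inside that span. The barrier at B3LYP-D3(BJ)/def2-SVP with the class's median added came within 2.1 kcal/mol of the barrier at ωB97M-V/def2-TZVP in eight of ten or more of these steps: allow for as much on a next step of the class. For this step the sum is 40.2 kcal/mol and the barrier at ωB97M-V/def2-TZVP 39.5 kcal/mol: 0.7 kcal/mol apart, within the allowance.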